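The forecaster saw the structures, the bonds that change, the level and the medium, and it saw no number of the calculation. The step in question is `O=[C:1]=[N:9]C(O)O.[H][H]>>O=[CH:1][NH:9]C(O)O`. Partner A is `[H][H]`, which bears Ha and Hb, and partner B is `O=[C:1]=[N:9]C(O)O`, which bears C1 and N9. In partner B, C1 is the central carbon of a cumulated chain: it has a double bond to oxygen and a double bond to N9, and N9 bears a carbon with two hydroxyl groups. In the same step C1-Ha and N9-Hb form, Hb-Ha breaks and N9-C1 drops to a single bond, through a transition state in which the reacting atoms form a ring of four atoms. The product carries Ha on C1 and Hb on N9.

The forecaster reasoned that partner A would split unevenly. C1 was expected to pull over Ha as a hydride-like piece, and N9 was expected to take up Hb as a proton-like piece through its lone pair. The forecaster judged partner A a very poor donor and acceptor with a strong nonpolar bond. It reasoned that the ring of four atoms would force poor orbital overlap on the forming bonds. It concluded that these features would fix the height of the barrier. The two hydroxyl groups should make N9 less basic and proton transfer to it harder, and they should make C1 more electrophilic. The forecaster assumed that these effects would offset each other, so the barrier should stand close to that of the parent compound with dihydrogen. At the saddle point the forecaster pictured Hb-Ha stretched but unbroken. N9-Hb was thought to remain well longer than its final value. Breaking and forming should have come equally far, and the saddle point would be central.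

The level is ωB97M-V/def2-TZVP//B3LYP-D3(BJ)/def2-SVP in the gas phase and the energies are given in electronic energy, unless something else is named; a barrier is counted from the complex of the two partners. Partner A has the HOMO of partner A at -11.6 eV at B3LYP-D3(BJ)/def2-SVP and the LUMO of partner A at 1.9 eV at B3LYP-D3(BJ)/def2-SVP. Partner B has the HOMO of partner B at -8.2 eV at B3LYP-D3(BJ)/def2-SVP and the LUMO of partner B at -0.2 eV at B3LYP-D3(BJ)/def2-SVP. The gap from the HOMO of partner B to the LUMO of partner A at B3LYP-D3(BJ)/def2-SVP, 10.1 eV, is smaller than the gap from the HOMO of partner A to the LUMO of partner B at B3LYP-D3(BJ)/def2-SVP, 11.4 eV. Now the path itself. The path runs in one stage. Keeping the structures of the saddle point and of the minima on both sides as B3LYP-D3(BJ)/def2-SVP gave them, the barrier in electronic energy above the complex of the two partners in the gas phase is 59.5 kcal/mol at B3LYP-D3(BJ)/def2-SVP, 63.1 kcal/mol at M06-2X/def2-TZVP and 60.9 kcal/mol at ωB97M-V/def2-TZVP. The blind forecast of 52.0 kcal/mol for the barrier in electronic energy above the complex of the two partners at ωB97M-V/def2-TZVP//B3LYP-D3(BJ)/def2-SVP in the gas phase was 8.9 kcal/mol too low. Past the saddle point comes a reaction energy of -27.9 kcal/mol in electronic energy between the minima at the two ends of the path at ωB97M-V/def2-TZVP//B3LYP-D3(BJ)/def2-SVP in the gas phase.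

The geometry of the saddle point is the next question. The bond of partner A starts from Hb-Ha at 0.76 Å at the reactant end of the path and reaches Hb-Ha at 1.01 Å at the transition state. The forecast of 1.02 Å for Hb-Ha was 0.01 Å too long, which counts as a hit. The new bond to nitrogen comes to N9-Hb at 1.01 Å at the product end of the path, and the saddle point has N9-Hb at 1.39 Å at the transition state. The forecast of 1.35 Å for N9-Hb was 0.04 Å too short, which counts as a hit. At the carbon, the optimised structures have C1-Ha at 1.50 Å and C1-Ha at 1.11 Å at the product end of the path.

Bond orders and charges give a second view of the same structure. Charges are IAO charges and bond orders are Wiberg bond orders in the IAO basis, at B3LYP-D3(BJ)/def2-SVP. The saddle point retains an Hb-Ha bond order of 0.35 at the transition state, and the link inside partner B stands at an N9-C1 bond order of 1.53. The bond order of C1-Ha at the transition state, 0.37, and that of N9-Hb, 0.33, are about the same. Between the partners, partner A has given up 0.17 e of charge at the transition state, and partner B has taken up 0.17 e of charge at the transition state. Along the path C1-Ha and N9-Hb change together. How far has each bond come? Hb-Ha has made 65% of its change in bond order at the transition state. C1-Ha has made 42% of its change in bond order, and N9-Hb has made 37% of its change in bond order. At the transition state, Hb-Ha is further along than C1-Ha, and at the transition state, Hb-Ha is further along than N9-Hb. The forecast that breaking and forming would have come equally far does not hold in bond order: breaking is ahead. The three forming and breaking bonds have made 48% of their change in bond order on average at the transition state. The blind forecast that the transition state would be central holds: the saddle point is central.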